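`FC(F)(F)O/[C:8](=[CH:2]\CCC[CH:5]=[CH2:4])[CH:3]=[CH2:9]`

A trifluoromethoxy group sits on C8, an inner carbon of the conjugated chain that runs through C2, C8, C3 and C9. Its neighbour C2 carries a tether of three methylene groups. The tether ends at C5, which is doubly bonded to the methylene end C4. The other neighbour, C3, carries one hydrogen, and C9 is a methylene end. The step as drawn is `FC(F)(F)O/[C:8](=[CH:2]\CCC[CH:5]=[CH2:4])[CH:3]=[CH2:9]>>FC(F)(F)O[C:8]1=[CH:3][CH2:9][CH2:4][C@@H:5]2CCC[C@@H:2]21`. The step drawn here, read from left to right, is an intramolecular Diels-Alder reaction.

Two bonds form, C2-C5 and C9-C4. In the product, C2, C8, C3, C9, C4 and C5 make up a six-membered ring, and the tether closes a five-membered ring on C2 and C5. C8-C3 rises to a double bond, which leaves the trifluoromethoxy group on an alkene carbon of the new ring. C2-C8, C3-C9 and C5-C4 each drop to a single bond. The saddle point of this step has a cis ring fusion. It was optimised at B3LYP-D3(BJ)/def2-SVP, as were the minima on both sides, and each further level here is a single point on those structures.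

How high does the saddle point lie above the reactant, and how far does that number differ from level to level? What follows is electronic energy at B3LYP-D3(BJ)/def2-SVP in the gas phase, with each barrier counted from the reactant at its lowest located minimum, wherever nothing else is named. The step has a 21.5 kcal/mol barrier above the reactant at its lowest located minimum, in electronic energy at B3LYP-D3(BJ)/def2-SVP in the gas phase. Taking the further levels one functional after another, the first single point gives a 23.9 kcal/mol barrier above the reactant at its lowest located minimum, in electronic energy at M06-2X/6-31G(d)//B3LYP-D3(BJ)/def2-SVP in the gas phase. The next one gives a 21.3 kcal/mol barrier above the reactant at its lowest located minimum, in electronic energy at PBE0-D3(BJ)/def2-TZVP//B3LYP-D3(BJ)/def2-SVP in the gas phase. Two remaining levels share a functional and differ in basis set. Of this pair, one gives a 25.4 kcal/mol barrier above the reactant at its lowest located minimum, in electronic energy at ωB97X-D/def2-SVP//B3LYP-D3(BJ)/def2-SVP in the gas phase. The other gives a 27.4 kcal/mol barrier above the reactant at its lowest located minimum, in electronic energy at ωB97X-D/6-311+G(d,p)//B3LYP-D3(BJ)/def2-SVP in the gas phase.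

And what of the energy of the whole step, with C2-C5 and C9-C4 new in the product? The level of the optimisation gives a -36.5 kcal/mol reaction energy between the reactant and the product, each at its lowest located minimum, in electronic energy at B3LYP-D3(BJ)/def2-SVP in the gas phase. In the same order of levels, the first single point yields a -42.5 kcal/mol reaction energy between the reactant and the product, each at its lowest located minimum, in electronic energy at M06-2X/6-31G(d)//B3LYP-D3(BJ)/def2-SVP in the gas phase. The second yields a -43.2 kcal/mol reaction energy between the reactant and the product, each at its lowest located minimum, in electronic energy at PBE0-D3(BJ)/def2-TZVP//B3LYP-D3(BJ)/def2-SVP in the gas phase. The pair with the shared functional yields a -44.9 kcal/mol reaction energy between the reactant and the product, each at its lowest located minimum, in electronic energy at ωB97X-D/def2-SVP//B3LYP-D3(BJ)/def2-SVP in the gas phase. Its other member yields a -40.7 kcal/mol reaction energy between the reactant and the product, each at its lowest located minimum, in electronic energy at ωB97X-D/6-311+G(d,p)//B3LYP-D3(BJ)/def2-SVP in the gas phase.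

Each barrier can now be set against the value at the level of the optimisation. In electronic energy in the gas phase, the change from B3LYP-D3(BJ)/def2-SVP to M06-2X/6-31G(d)//B3LYP-D3(BJ)/def2-SVP raises the barrier, counted from the reactant at its lowest located minimum, by 2.4 kcal/mol. Next, in electronic energy in the gas phase, the change from B3LYP-D3(BJ)/def2-SVP to PBE0-D3(BJ)/def2-TZVP//B3LYP-D3(BJ)/def2-SVP moves the barrier, counted from the reactant at its lowest located minimum, by 0.2 kcal/mol: the two values count as about the same. For the pair with the shared functional, in electronic energy in the gas phase, the change from B3LYP-D3(BJ)/def2-SVP to ωB97X-D/def2-SVP//B3LYP-D3(BJ)/def2-SVP raises the barrier, counted from the reactant at its lowest located minimum, by 3.9 kcal/mol. Finally, in electronic energy in the gas phase, the change from B3LYP-D3(BJ)/def2-SVP to ωB97X-D/6-311+G(d,p)//B3LYP-D3(BJ)/def2-SVP raises the barrier, counted from the reactant at its lowest located minimum, by 5.9 kcal/mol.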